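Problem. The reactant `CCC(C)ON` gives propene and an O-methyl hydroxylamine by `C[CH:7]([O:3]N)[CH2:1][CH3:9]>>C[CH:7]=[CH2:1].N[O:3][CH3:9]`. How high is the barrier above the reactant, and how long are C9-O3, C1-C9 and C7-O3 at the transition state? The RGD1 data set reports no path followed from this saddle point at a DFT level; it assigned the saddle point to this reaction with a trained classifier. The saddle point and the energies are the set's: electronic energies at B3LYP-D3/TZVP in the gas phase, each side as the set optimised it, each molecule on its own. Ours, at B3LYP-D3(BJ)/def2-SVP on the set's geometries, are the bond orders (Wiberg, IAO basis) and the IAO charges.

Solution. The drawn structures fix the bookkeeping. In the reactant, O3 sits on C7, C7 is bonded to C1, and C1 carries the terminal methyl carbon C9. In the products, C9 is attached to O3. Hence C9-O3 forms, C1-C9 breaks, C7-O3 breaks, and C7-C1 rises to a double bond. The four reacting atoms make a ring of four atoms at the transition state.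

What kind of saddle point would a solver picture from this? The forecaster reasoned that a saturated carbon bound partly to two centres at once has no suitable orbital for bridging, so that its partial bonds should be long and weak. It reasoned further that the nearly square four-atom array should give poor orbital overlap. The methyl group on C7 and the amino group on O3 were expected to give too little help to offset that cost. The forecaster therefore expected both breaking bonds to be stretched beyond ordinary single-bond lengths, and it expected a barrier above the reaction energy.

The geometry comes next, and the optimised saddle point has C9-O3 at 2.10 Å and C1-C9 at 2.32 Å and C7-O3 at 2.00 Å at the transition state. For the carbon-carbon bond, the forecast of 2.15 Å for C1-C9 came out 0.17 Å too short. The forecast of 2.05 Å for C7-O3 came out 0.05 Å too long, which counts as a hit. The bond orders tell how far each change has come: C7-O3 has made 62% of its change in bond order, and C9-O3 has made 45% of its change in bond order. The double bond in the making shows a C7-C1 bond order of 1.50.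

Now the energies. The calculation finds a barrier above the reactant that comes to 91.3 kcal/mol. On that height, the blind forecast of 78.0 kcal/mol for the barrier came out 13.3 kcal/mol too low. The two sides differ by a 26.5 kcal/mol reaction energy. The back reaction has a 64.8 kcal/mol reverse barrier above the separate products.

Answer: a barrier of 91.3 kcal/mol above the reactant at B3LYP-D3/TZVP; C9-O3 at 2.10 Å and C1-C9 at 2.32 Å and C7-O3 at 2.00 Å at the transition state.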